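Look at what sits on the reacting atoms before anything else. In `Cl[C:1]([CH:8]=[CH2:6])=[CH2:3]` chlorine sits on C1, which is joined to the methylene end C3 and to C8, and C8 carries the methylene end C6. In `Fc1cccc(C[CH:4]=[O:5])c1` C4 is the carbonyl carbon, double-bonded to O5, and a methylene group ties it to a benzene ring that bears fluorine. Here is the whole step: `Cl[C:1]([CH:8]=[CH2:6])=[CH2:3].Fc1cccc(C[CH:4]=[O:5])c1>>Fc1cccc(C[C@@H:4]2[CH2:6][CH:8]=[C:1](Cl)[CH2:3][O:5]2)c1`.

As drawn, from left to right, this step is a hetero-Diels-Alder reaction of a diene with a heterodienophile.

What must change? Two bonds form, C6-C4 and C3-O5. C4-O5 drops to a single bond, C6-C8 drops to a single bond, C1-C3 drops to a single bond, and C8-C1 rises to a double bond. The product carries a ring of six atoms, with O5 in it.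

How hard should this be? The forecaster judged the aldehyde a modest electrophile, with no strongly withdrawing group beside the carbonyl. The forecaster reasoned that neither partner was strongly activated and that no acid was there to polarise the carbonyl. It expected a barrier like those of other uncatalysed thermal reactions of this class with simple aldehydes. And the energy of the step? The forecaster reasoned that trading a carbon-oxygen pi bond and a carbon-carbon pi bond for two sigma bonds would release energy. It thought the gain would be trimmed by the strong carbonyl pi bond and by the lost conjugation of the diene.

Now you need a convention: what follows is electronic energy at ωB97M-V/def2-TZVP on geometries from B3LYP-D3(BJ)/def2-SVP in the gas phase, with each barrier counted from the separated molecules, wherever nothing else is named. The transition state computed for this step is the exo one; the endo one lies lower in energy. How high is the climb, then? The calculation arrives at a barrier that comes to 26.4 kcal/mol above the separated molecules, in electronic energy at ωB97M-V/def2-TZVP//B3LYP-D3(BJ)/def2-SVP in the gas phase. The blind forecast of 31.0 kcal/mol for the barrier in electronic energy above the separated molecules at ωB97M-V/def2-TZVP//B3LYP-D3(BJ)/def2-SVP in the gas phase proved 4.6 kcal/mol too high.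

You can quote this same saddle point in other kinds of energy. With zero-point energy included, you read a barrier that comes to 28.5 kcal/mol above the separated molecules, in electronic energy with zero-point energy at ωB97M-V/def2-TZVP//B3LYP-D3(BJ)/def2-SVP in the gas phase. The enthalpy of activation is the enthalpy difference between the transition state and the starting molecules: electronic energy plus zero-point and thermal energy plus the pressure-volume term. For that quantity you have a barrier that comes to 27.5 kcal/mol above the separated molecules, in enthalpy at ωB97M-V/def2-TZVP//B3LYP-D3(BJ)/def2-SVP in the gas phase. What about free energy? Your number there is a barrier that comes to 42.8 kcal/mol above the separated molecules, in free energy (harmonic, 1 atm) at ωB97M-V/def2-TZVP//B3LYP-D3(BJ)/def2-SVP in the gas phase. Give the low modes their own treatment and you have a barrier that comes to 43.2 kcal/mol above the separated molecules, in free energy (low modes after Grimme, 1 atm) at ωB97M-V/def2-TZVP//B3LYP-D3(BJ)/def2-SVP in the gas phase. Change the standard state as well, and you reach a barrier that comes to 41.3 kcal/mol above the separated molecules, in free energy (low modes after Grimme, 1 M) at ωB97M-V/def2-TZVP//B3LYP-D3(BJ)/def2-SVP in the gas phase.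

From where do you count? A second starting point gives a barrier that comes to 28.1 kcal/mol above the complex of the two partners, in electronic energy at ωB97M-V/def2-TZVP//B3LYP-D3(BJ)/def2-SVP in the gas phase. The same start gives a barrier that comes to 32.2 kcal/mol above the complex of the two partners, in free energy (low modes after Grimme, 1 M) at ωB97M-V/def2-TZVP//B3LYP-D3(BJ)/def2-SVP in the gas phase.

Where does the step lead? The path ends with a -27.3 kcal/mol reaction energy between the minima at the two ends of the path, in electronic energy at ωB97M-V/def2-TZVP//B3LYP-D3(BJ)/def2-SVP in the gas phase. The same path carries a -26.1 kcal/mol reaction energy between the minima at the two ends of the path, in electronic energy at B3LYP-D3(BJ)/def2-SVP in the gas phase. The two sides show a -29.0 kcal/mol reaction energy between the separate, relaxed molecules of the two sides, in electronic energy at ωB97M-V/def2-TZVP//B3LYP-D3(BJ)/def2-SVP in the gas phase. The blind forecast of -20.0 kcal/mol for the reaction energy in electronic energy between the separate, relaxed molecules of the two sides at ωB97M-V/def2-TZVP//B3LYP-D3(BJ)/def2-SVP in the gas phase proved 9.0 kcal/mol too high.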